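This case concerns a single step, `C/[C:7](=[CH:3]/[C:8](c1ccc([N+](=O)[O-])cc1)=[O:5])[O:9][CH:4]=O>>C[C:7](/[CH:3]=[C:8](/c1ccc([N+](=O)[O-])cc1)[O:5][CH:4]=O)=[O:9]`. The groups on and next to its reacting atoms can be read straight from the drawing. In the reactant `C/[C:7](=[CH:3]/[C:8](=[O:5])c1ccc([N+](=O)[O-])cc1)[O:9][CH:4]=O`, C7 carries a methyl group and is joined by a double bond to C3, a carbon with one hydrogen. C7 also bears O9, and O9 links it to C4, the carbon of a formyl group. On its other side C3 is bonded to C8, a carbonyl carbon whose oxygen is O5. C8 also carries a benzene ring with a nitro group para to the point of attachment. The atoms O9, C7, C3, C8 and O5 therefore form a chain with an oxygen at each end, and the formyl group stands on O9.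

The product `C[C:7](=[O:9])/[CH:3]=[C:8](\[O:5][CH:4]=O)c1ccc([N+](=O)[O-])cc1` is an isomer of the reactant. There the formyl carbon C4 stands on O5, and O9 has become the oxygen of a ketone carbonyl at C7, next to the methyl group. Reading the two drawings against each other gives the changes bond by bond. O5-C4 forms and O9-C4 breaks, so the formyl group passes from one end of the chain to the other. C7-O9 rises to a double bond, and O5-C8 drops to a single bond. C8-C3 rises to a double bond, and C3-C7 drops to a single bond. The carbon-carbon double bond of the chain thus shifts by one position. C4 keeps its hydrogen and its doubly bonded oxygen, and the methyl group and the benzene ring stay on their carbons. The question left open by the drawings is how high a barrier separates these two structures.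

No structure was relaxed in a solvent: each number there rests on single points at the gas-phase geometries and is set against the gas phase; energies are electronic, at B3LYP-D3(BJ)/def2-SVP, the barrier counted from the minimum at the reactant end of the path; 0.5 kcal/mol or less counts as about the same. The calculation finds a barrier of 10.6 kcal/mol in the gas phase. With the conductor-like model, acetonitrile raises the barrier by 0.1 kcal/mol; toluene raises it by 0.1 kcal/mol: both count as about the same as in the gas phase. With SMD, acetonitrile lowers the barrier by 0.3 kcal/mol; toluene lowers it by 0.3 kcal/mol: both count as about the same as in the gas phase. The conductor-like model and SMD lie within 0.5 kcal/mol of each other in the barrier, for each solvent. By charge is meant the IAO charge. The labelled atoms are, as drawn, the formyl carbon C4, the chain oxygens O5 and O9, and the chain carbons C3, C7 and C8; at them O5-C4 forms, O9-C4 breaks, C8-C3 rises to a double bond, C7-O9 rises to a double bond, O5-C8 drops to a single bond and C3-C7 drops to a single bond. At the transition state the labelled atoms bear about as much charge, signs aside, as at the reactant end of the path. In every 100 steps computed alike whose labelled atoms bear about as much charge, signs aside, at the transition state, acetonitrile in the conductor-like model lowers the barrier in 46, raises it in 18 and leaves it about the same in 36: this step belongs to the 36 with about the same barrier; in SMD acetonitrile leaves this step's barrier about the same.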